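`C[C:1](Cl)=[C:5]=O.COC(=O)OC[CH:7]=[O:9]>>COC(=O)OC[C@@H:7]1[C@:1](C)(Cl)[C:5](=O)[O:9]1`

`C[C:1](F)=[C:5]=O.COC(=O)OC[CH:7]=[O:9]>>COC(=O)OC[C@H:7]1[C@@:1](C)(F)[C:5](=O)[O:9]1`

As drawn, from left to right, either reaction is a [2+2] cycloaddition of a ketene with a carbonyl compound to a beta-lactone.

A single atom separates the two structures: the chloro member carries a chlorine atom on C1 of the ketene, and the fluoro member carries a fluorine atom in that position. Every other atom of the two drawings is the same. In each ketene, C1 also bears a methyl group and is double-bonded to C5, and C5 holds a terminal carbonyl oxygen. The partner in both reactions is an aldehyde, with C7 as its carbonyl carbon and O9 as its carbonyl oxygen. C7 bears one hydrogen and a methylene group, and this methylene group is bonded to the oxygen of a methyl carbonate group. Two bonds form in both reactions: C1-C7 and C5-O9. C1-C5 drops to a single bond, and C7-O9 drops to a single bond. The halogen is attached directly to C1, an atom that gains a bond in the reaction. Each product holds a four-membered ring. Its ring atoms are C1, C5, O9 and C7, and C5 keeps its carbonyl oxygen outside the ring. In the products, C1 bears the methyl group and the halogen, and C7 bears the hydrogen and the methylene group with its carbonate.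

Every barrier below is an electronic energy in the gas phase; no lower barrier is named where the two lie within 1.0 kcal/mol; the two barriers have the same kind of zero: the separated molecules; no structure is optimised anew for either level: the geometries are those of B3LYP-D3(BJ)/def2-SVP.

The barriers at B3LYP/def2-SVP are 24.2 kcal/mol for the chloro member and 18.3 kcal/mol for the fluoro member; the gap is 5.9 kcal/mol, and the lower barrier is the fluoro member's.

At B3LYP-D3(BJ)/def2-SVP, the chloro member has a barrier of 18.4 kcal/mol and the fluoro member one of 12.7 kcal/mol: the two lie 5.7 kcal/mol apart, and the fluoro member has the lower barrier.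

Set against B3LYP/def2-SVP, B3LYP-D3(BJ)/def2-SVP moves the chloro member's barrier by -5.8 kcal/mol and the fluoro member's by -5.6 kcal/mol; with its sign, as the fluoro member's barrier less the chloro member's, the gap reads -5.9 kcal/mol and then -5.7 kcal/mol: a move of 0.2 kcal/mol.

Across 461 counted pairs of 357 reactions in this class, a barrier's move has a median size of 5.6 kcal/mol, a gap's move one of 0.7 kcal/mol, and eight of ten gaps move by no more than 1.4 kcal/mol; counted over the 356 pairs whose gap is called at B3LYP/def2-SVP: the same order at B3LYP-D3(BJ)/def2-SVP in 318, the other order in 1, too close to call in 37; this pair is one of those counted.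

Turning to a further pair of the class, take the gap at B3LYP/def2-SVP as the estimate of the gap at B3LYP-D3(BJ)/def2-SVP, usually to within 1.4 kcal/mol; a barrier by itself moves by 5.6 kcal/mol in the median, at least twice as far as a gap (0.7 kcal/mol); these numbers are on the change of level alone, not on how true either level is.

With 0.2 kcal/mol, the move of this pair's gap lies within the allowance of 1.4 kcal/mol; the order of the two holds, with the fluoro member the lower at B3LYP/def2-SVP as at B3LYP-D3(BJ)/def2-SVP.

How often such an estimate holds was counted on some computed cases of the class; for further cases it may hold less often.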